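`C1=CC[O:4][CH2:3]CC1`

The ring comes first. At the saddle point the reacting atoms form a ring of three: C3, H3a and H3b. I start there and work outward.

The reactant is `C1=CCOCCC1`, with labels `C1=CC[O:4][CH2:3]CC1`. C3 is a ring carbon bonded to O4. It carries the two hydrogens H3a and H3b. Both leave from this one carbon. C3-H3a breaks. C3-H3b breaks. H3a-H3b forms, and that new bond is the molecule `[H][H]`. What stays is `[C-:3]1=[O+:4]CC=CCC1`. In the drawing C3 now has a negative formal charge and O4 a positive one, and C3-O4 rises to a double bond. The seven-membered ring itself stays closed, and the carbon-carbon double bond across the ring takes no part.

So I have two bonds to break on one atom and one bond to make between the two leaving hydrogens. I commit to that picture. Now I need an energy, and I must fix the convention before I quote anything: the level is B3LYP-D3(BJ)/def2-SVP in the gas phase and the energies are given in electronic energy, unless something else is named; a barrier is counted from the minimum at the reactant end of the path. The saddle point and the minima on both sides of it were optimised there. Every other level is a single point on those geometries.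

What is open? How high is the climb from the reactant minimum to this three-atom ring? What does each of the other levels make of it? Which way does the number move when I change the functional and the basis set? What does the dispersion term do to it?

Barriers first. The calculation gives the answer level by level: on the geometries optimised at B3LYP-D3(BJ)/def2-SVP, the saddle point's and those of the minima on both sides, the barrier in electronic energy above the minimum at the reactant end of the path in the gas phase comes to 88.7 kcal/mol at B3LYP/def2-SVP, 94.6 kcal/mol at M06-2X/def2-TZVP and 88.1 kcal/mol at B3LYP-D3(BJ)/def2-SVP.

Next the reaction energies, one after another. The calculation gives a reaction energy of 78.6 kcal/mol in electronic energy between the minima at the two ends of the path at B3LYP/def2-SVP//B3LYP-D3(BJ)/def2-SVP in the gas phase. Next I get a reaction energy of 79.1 kcal/mol in electronic energy between the minima at the two ends of the path at B3LYP-D3(BJ)/def2-SVP in the gas phase. Then the calculation gives a reaction energy of 78.9 kcal/mol in electronic energy between the minima at the two ends of the path at M06-2X/def2-TZVP//B3LYP-D3(BJ)/def2-SVP in the gas phase.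

Now the shifts against the geometry's own level. As for the dispersion term, at B3LYP-D3(BJ)/def2-SVP, in electronic energy, the D3(BJ) dispersion term moves the barrier, counted from the minimum at the reactant end of the path, by 0.6 kcal/mol, which counts as about the same. As for the other functional with its own basis set, going from B3LYP-D3(BJ)/def2-SVP to M06-2X/def2-TZVP//B3LYP-D3(BJ)/def2-SVP, in electronic energy in the gas phase, raises the barrier, counted from the minimum at the reactant end of the path, by 6.5 kcal/mol.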